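`CN(C)C(=O)[N-:8]/[N+:6](C)=[N:1]/C.Br[C:4]#[CH:3]`

How far along its path does the saddle point of the step below lie, and where does that place the step among others of its class? The reacting atoms N1, N6, N8, C3 and C4 form a ring of five atoms at the saddle point, and the reaction as drawn is `CN(C)C(=O)[N-:8]/[N+:6](C)=[N:1]/C.Br[C:4]#[CH:3]>>CN(C)C(=O)[N:8]1[N:6](C)[N:1](C)[C:4](Br)=[CH:3]1`. The step drawn here, read from left to right, is a 1,3-dipolar cycloaddition of an azimine to an alkyne.

The azimine `C/[N:1]=[N+:6](\C)[N-:8]C(=O)N(C)C` is an open chain of three nitrogen atoms, N1, N6 and N8, with N6 in the middle. As drawn, N1 and N6 share a double bond, N6 carries a formal positive charge and N8 carries a formal negative charge. The alkyne `[CH:3]#[C:4]Br` consists of two carbon atoms, C3 and C4, joined by a triple bond.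

The reacting atoms bear different groups. N1 bears a methyl group, and so does the central N6. N8 bears the carbonyl carbon of a dimethylcarbamoyl group, so a carbonyl group stands directly next to this end of the chain. On the alkyne, C4 bears bromine and C3 bears hydrogen.

Two bonds form. N1-C4 joins the methyl-bearing end of the chain to the bromine-bearing carbon, and N8-C3 joins the carbamoyl-bearing end to the hydrogen-bearing carbon. In the same step, N1-N6 drops to a single bond and C4-C3 drops from a triple to a double bond. N6-N8 is drawn as a single bond on both sides of the arrow.

The product `CN(C)C(=O)[N:8]1[CH:3]=[C:4](Br)[N:1](C)[N:6]1C` is a neutral five-membered ring. Running round it, the atoms are N8, N6, N1, C4 and C3, which makes three adjacent nitrogen atoms and two carbon atoms, with the one ring double bond between the carbons. Every substituent stays on the atom that carried it in the reactants: the two methyl groups on N1 and N6, the dimethylcarbamoyl group on N8, bromine on C4 and hydrogen on C3. The formal charges of the azimine are gone, and the bromine-bearing C4 now stands next to N1.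

Counted from the complex of the two partners, the energies are electronic, at B3LYP-D3(BJ)/def2-SVP in the gas phase; how far a bond has come is measured by the share made of its change in Wiberg bond order from end to end of the path. 14.4 kcal/mol up to the saddle point, -48.4 kcal/mol from end to end of the path. At the saddle point N1-C4 measures 2.21 Å (bond order 0.31) and N8-C3 measures 2.12 Å (bond order 0.33). On the mean the two forming bonds have come 30% of their way at the saddle point; the 158 steps of its class computed alike show a median of 30%, eight of ten between 28% and 32%: this step lies inside that span. These steps split at their median reaction energy, -51.5 kcal/mol: the more downhill half has its saddle points at a median of 29%, the other half at 30%: within a point of each other: in this class the two halves do not part; this step is of the less downhill half. Its class beside two others computed alike, in the order of their median reaction energies; each gives that median and the median of how far the bonds have come at the saddle points: this step's own class, 158 steps: -51.5 kcal/mol, 30%; 209 steps of the kind a four-electron ring opening of a 2H-oxete: -27.6 kcal/mol, 48%; 632 steps of the kind an electrocyclic ring opening of a cyclobutenone to a vinylketene: -1.5 kcal/mol, 59%. Within 2 points of the median of this step's class: there lie eight of ten or more of its steps, and so much a next step of the class has to allow for.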